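The bonds to make and break, read from `CC[n:9]1[n:7][c:8](-c2cc(F)cc(F)c2)[o:2][c:5]1=O>>CC[N-:9][N+:7]#[C:8]c1cc(F)cc(F)c1.O=[C:5]=[O:2]`: none to make, two to break, C8-O2 and N9-C5. The starting material is a five-membered ring of two neighbouring nitrogens, two carbons and one oxygen, and none of these ring atoms carries hydrogen. N9 carries an ethyl group, whose methylene carbon is the neighbour outside the ring, and N9 is joined to N7 and to C5. C5 is a carbonyl carbon, with a double bond to its oxygen outside the ring and single bonds to N9 and O2. O2 is joined to C8, and C8 is drawn with a double bond to N7. C8 also carries the aryl group, a phenyl ring with a fluorine at each of its two meta positions. N7 and O2 have nothing attached beyond their ring neighbours. C5 leaves with O2 and its carbonyl oxygen as carbon dioxide, in which C5-O2 rises to a double bond. The other product is an open chain in which C8-N7 is drawn as a triple bond, N7 bears a positive charge, and N9, now joined to N7 and the ethyl group, bears a negative charge.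

We have computed 47 reactions of this reaction's class ourselves and counted them into a card (a summary in numbers, counted over reactions of one class); as drawn, each of them is a loss of carbon dioxide from a 1,3,4-oxadiazol-2(3H)-one to a nitrile imine; all of them start from a 3-methyl-1,3,4-oxadiazol-2-one with an aryl or hetaryl group at position 5, a 3-ethyl-1,3,4-oxadiazol-2-one with an aryl or hetaryl group at position 5, or a 5-methyl-1,3,4-oxadiazol-2-one with an aryl or hetaryl group on nitrogen 3. The level is ωB97M-V/def2-TZVP//B3LYP-D3(BJ)/def2-SVP in the gas phase, the energies are electronic, and a barrier counts from the minimum at the reactant end of the path. Eight of ten barriers of the card lie between 58.5 kcal/mol and 62.3 kcal/mol; the median is 60.2 kcal/mol. For a member left out, the estimate by the others' median lies 1.3 kcal/mol from its calculated barrier on the mean; it comes within two kcal/mol for 79% of the members. Estimated from the other members alone, this reaction's barrier is 60.1 kcal/mol. This reaction's calculated barrier is 62.3 kcal/mol. Against the card's middle eight tenths this barrier lies at the span's upper edge, within 0.1 kcal/mol of that end. The estimate stands 2.2 kcal/mol too low, which is larger than the 1.3 kcal/mol that the card errs by on the mean. At the saddle point, in eight of ten of the card's reactions C8-O2 measures between 2.28 Å and 2.48 Å; the card's estimate is 2.46 Å, the calculated length 2.46 Å; in eight of ten of the card's reactions N9-C5 measures between 1.66 Å and 1.77 Å; the card's estimate is 1.68 Å, the calculated length 1.68 Å.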